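Read the drawing first: `CCOc1cc[c:3](-[c:5]2[n:1][o:9][c:6](=O)[o:4]2)cn1>>CCOc1cc[c:3]([N:1]=[C:5]=[O:4])cn1.O=[C:6]=[O:9]`.

The reactant carries a five-membered ring with two oxygens, one nitrogen and two carbons, and a carbonyl oxygen stands outside that ring on one of the carbons. A six-membered ring bearing an ethoxy group holds it through a single carbon-carbon bond. C3, a carbon of the six-membered ring, is bonded to C5. N1 and O4 flank C5, O9 stands between N1 and C6, and O4 stands between C6 and C5. On the right, C3 is bonded to N1, C5 sits between N1 and O4 in an open chain, and C6 leaves with O9 and the carbonyl oxygen. So C3-N1 forms, while C3-C5, N1-O9 and C6-O4 break. C5-O4 rises to a double bond, and so does O9-C6.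

As drawn, from left to right, this step is a loss of carbon dioxide from a dioxazolone to an isocyanate (the Lossen type).

How high is the saddle point of this change, and how many numbers can claim that height?

A height needs a convention. Unless something else is named, an energy here is an electronic energy at ωB97M-V/def2-TZVP on geometries from B3LYP-D3(BJ)/def2-SVP in the gas phase, and a barrier is counted from the reactant at its lowest located minimum. On that count the calculation gives a 44.3 kcal/mol barrier in electronic energy above the reactant at its lowest located minimum at ωB97M-V/def2-TZVP//B3LYP-D3(BJ)/def2-SVP in the gas phase.

What happens to that figure once the vibrations enter? With zero-point energy in the count, the saddle point stands at a 41.2 kcal/mol barrier in electronic energy with zero-point energy above the reactant at its lowest located minimum at ωB97M-V/def2-TZVP//B3LYP-D3(BJ)/def2-SVP in the gas phase. Enthalpy is the next kind, and for it the step has a 41.9 kcal/mol barrier in enthalpy above the reactant at its lowest located minimum at ωB97M-V/def2-TZVP//B3LYP-D3(BJ)/def2-SVP in the gas phase.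

What does free energy make of the same saddle point? With every vibration treated as harmonic, the count comes to a 40.0 kcal/mol barrier in free energy (harmonic, 1 atm) above the reactant at its lowest located minimum at ωB97M-V/def2-TZVP//B3LYP-D3(BJ)/def2-SVP in the gas phase.

How much hangs on the soft vibrations? The treatment of low modes after Grimme gives each vibration an entropy between that of a harmonic oscillator and that of a free rotor, nearer the rotor the softer the vibration, while zero-point energy and enthalpy stay harmonic. Treated this way, the step shows a 40.4 kcal/mol barrier in free energy (low modes after Grimme, 1 atm) above the reactant at its lowest located minimum at ωB97M-V/def2-TZVP//B3LYP-D3(BJ)/def2-SVP in the gas phase.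

And the standard state? The harmonic count on the molar scale is a 40.0 kcal/mol barrier in free energy (harmonic, 1 M) above the reactant at its lowest located minimum at ωB97M-V/def2-TZVP//B3LYP-D3(BJ)/def2-SVP in the gas phase. With the low modes treated after Grimme, the molar figure is a 40.4 kcal/mol barrier in free energy (low modes after Grimme, 1 M) above the reactant at its lowest located minimum at ωB97M-V/def2-TZVP//B3LYP-D3(BJ)/def2-SVP in the gas phase.

From where is the climb counted? The minimum at the reactant end of the path offers a starting point of its own, and from it the calculation gives a 43.8 kcal/mol barrier in electronic energy above the minimum at the reactant end of the path at ωB97M-V/def2-TZVP//B3LYP-D3(BJ)/def2-SVP in the gas phase.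

Where does the step lead?

The step has a reaction energy in electronic energy between the minima at the two ends of the path at ωB97M-V/def2-TZVP//B3LYP-D3(BJ)/def2-SVP in the gas phase that comes to -39.4 kcal/mol.

It also has a reaction energy in electronic energy between the minima at the two ends of the path at B3LYP-D3(BJ)/def2-SVP in the gas phase that comes to -44.6 kcal/mol.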